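Three bonds have to be made and two broken in `COC(=O)O[CH:1]=[CH2:6].Fc1ccc([C:5](=[O:10])[O:7][OH:4])cc1>>COC(=O)O[C@@H:1]1[CH2:6][O:4]1.Fc1ccc([C:5]([OH:10])=[O:7])cc1`: C6-O4, C1-O4 and H4-O10 form, O4-H4 and O4-O7 break. The step drawn here, read from left to right, is an epoxidation of an alkene by a peracid (the Prilezhaev reaction).

On the left stand two molecules. In `[CH2:6]=[CH:1]OC(=O)OC` the double bond joins C1 and C6; C1 carries the oxygen of the carbonate group and C6 is a methylene end. In `[O:10]=[C:5]([O:7][OH:4])c1ccc(F)cc1` O7 links C5 to O4, O4 carries H4, and C5 also holds the doubly bonded O10. C5 stands on a benzene ring that also bears a fluorine atom.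

On the right, O4 is bonded to both C1 and C6, the former H4 sits on O10, and O7 stays on C5. C6-C1 drops to a single bond, O7-C5 rises to a double bond and C5-O10 drops to a single bond. The product `COC(=O)O[C@@H:1]1[CH2:6][O:4]1` has a three-membered ring of two carbons and one oxygen, and `[O:7]=[C:5]([OH:10])c1ccc(F)cc1` is the carboxylic acid that remains. O4 passes from the peracid to the alkene in the same step, and H4 passes from O4 to O10. Two matters stay open: where the transition state lies on the path, and whether the bonds change together or one after the other.

Unless something else is named, an energy here is an electronic energy at B3LYP-D3(BJ)/def2-SVP in the gas phase and a barrier is counted from the complex of the two partners. The charges are IAO charges and the bond orders are of Wiberg's kind, in the IAO basis. The atoms to look at are O4 and its neighbours O7 and H4. The point at 4% of the stretch of the path in which the bonds change has an electronic energy at B3LYP-D3(BJ)/def2-SVP in the gas phase of 13.5 kcal/mol above the complex of the two partners, with 2.38 Å for C6-O4 (bond order 0.08), 2.39 Å for C1-O4 (0.06), 1.73 Å for H4-O10 (0.10), 0.99 Å for O4-H4 (0.75), 1.54 Å for O4-O7 (0.87).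

Where does the transition state lie? The transition state is reached at 35% of the stretch of the path in which the bonds change. The climb to it is a barrier that comes to 21.9 kcal/mol in electronic energy above the complex of the two partners at B3LYP-D3(BJ)/def2-SVP in the gas phase. Beside that stands a barrier that comes to 31.1 kcal/mol in electronic energy above the complex of the two partners at ωB97M-V/def2-TZVP//B3LYP-D3(BJ)/def2-SVP in the gas phase.

How far have the bonds come there? Judged by how far the bond changes have come at the transition state, 26% on average (under 40% early, over 60% late), the transition state is early; the per cent of the stretch says where it lies on the way, which is another measure.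

The bond to look at now is O4-O7, with C6-O4 and C1-O4 beside it. The point at 50% of the stretch of the path in which the bonds change has an electronic energy at B3LYP-D3(BJ)/def2-SVP in the gas phase of 19.0 kcal/mol above the complex of the two partners, with 1.86 Å for C6-O4 (bond order 0.55), 1.98 Å for C1-O4 (0.39), 1.61 Å for H4-O10 (0.18), 1.03 Å for O4-H4 (0.68), 2.01 Å for O4-O7 (0.29). The point at 50% of that stretch is not the path's end: its energy stands 71.4 kcal/mol above the minimum at the product end of the path. The step has a reaction energy that comes to -52.4 kcal/mol in electronic energy between the minima at the two ends of the path at B3LYP-D3(BJ)/def2-SVP in the gas phase.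

Do the bonds change together or one after the other? Along the path O4-O7 changes before C1-O4, and along the path C6-O4 changes before H4-O10. For H4, along the path O4-H4 and H4-O10 change together. On the peroxide link, O4-O7 is half changed at 35% of the stretch of the path in which the bonds change. In the new ring, C6-O4 is half changed at 44% of that stretch, and C1-O4 is half changed at 59% of that stretch. At the moving hydrogen, H4-O10 is half changed at 81% of that stretch, and O4-H4 is half changed at 81% of that stretch. Over all of this, the path runs in one stage.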